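At the reactant end of the path the two partners have every bond as drawn: `C/[N:9]=[NH+:2]/[CH2-:3].C[C:1]1(O)C[CH2:5]1>>C[N:9]1[NH:2][CH2:3][C:1](C)(O)C[CH2:5]1`. One partner, `[CH2-:3]/[NH+:2]=[N:9]/C`, is a short open chain: a methyl group on N9, N9 double-bonded to N2, and N2 joined to the methylene end C3. The drawing puts a positive formal charge on N2, which also carries a hydrogen, and a negative one on C3. The other partner, `C[C:1]1(O)C[CH2:5]1`, is a three-membered carbon ring. C1 carries a methyl group and a hydroxyl group, and C5 is one of the two ring methylene carbons.

Reading across the arrow, the small ring comes open and its two carbons go onto the two ends of the chain. Two bonds form, C1-C3 and C5-N9, and C1-C5 breaks. N9-N2 drops to a single bond. The product, `C[N:9]1[CH2:5]C[C:1](C)(O)[CH2:3][NH:2]1`, is a six-membered ring with the two nitrogens next to each other, the methyl group on N9 and a hydrogen on N2. C1 keeps its methyl and hydroxyl groups, and the third carbon of the old ring stays between C1 and C5.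

That is a lot of bond work for one arrow, and anyone planning around it has questions. Does the path run in one stage, or in several? Where on it does the transition state lie? Do the bonds change together or one after the other? And how high is the climb?

A note on the accounts comes next. Energies are given in electronic energy at B3LYP-D3(BJ)/def2-SVP in the gas phase, unless something else is named, and a barrier is counted from the complex of the two partners. The charges are IAO charges and the bond orders are of Wiberg's kind, in the IAO basis.

Now to the atoms themselves: the gap from C1 to C3, the gap from C5 to N9, and the ring bond C1-C5 that breaks. 2% into the stretch of the path in which the bonds change, the electronic energy at B3LYP-D3(BJ)/def2-SVP in the gas phase stands at 35.2 kcal/mol above the complex of the two partners; C1-C3 is 2.69 Å long (bond order 0.03), C5-N9 is 2.57 Å long (0.04), C1-C5 is 1.74 Å long (0.86).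

Next comes the top of the climb. Along this path the path has a single stage, and the transition state comes at 35% of the stretch of the path in which the bonds change. Judged by how far the bond changes have come, the transition state is early. The climb to that saddle point comes out as a barrier of 58.1 kcal/mol in electronic energy above the complex of the two partners at B3LYP-D3(BJ)/def2-SVP in the gas phase. Right beside it stands a barrier of 63.9 kcal/mol in electronic energy above the complex of the two partners at ωB97M-V/def2-TZVP//B3LYP-D3(BJ)/def2-SVP in the gas phase.

Now for the timing of the three bonds, each taken at the midpoint of its own change: C1-C5 reaches half of its change at 35% of the stretch of the path in which the bonds change; C1-C3 reaches half of its change at 47% of that stretch; C5-N9 reaches half of its change at 47% of that stretch. For the two new bonds at the saddle point itself, at the transition state, C5-N9 and C1-C3 are about equally far along.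

The same three distances are worth reading once more on the far side of the saddle point. 97% into the stretch of the path in which the bonds change, the electronic energy at B3LYP-D3(BJ)/def2-SVP in the gas phase stands at 11.7 kcal/mol below the complex of the two partners; C1-C3 is 1.70 Å long (bond order 0.91), C5-N9 is 1.78 Å long (0.88), C1-C5 is 2.43 Å long (0.01). The point at 97% of that stretch is not the path's end: its energy stands 37.4 kcal/mol above the minimum at the product end of the path. The reaction comes with a -49.1 kcal/mol reaction energy in electronic energy between the minima at the two ends of the path at B3LYP-D3(BJ)/def2-SVP in the gas phase.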